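How high is the barrier for this step? Before any energy, turn to the drawing, where a methyl ketone with an imide ring along its chain lies beside an iron hydride complex: `CC(C)([C@@H]1CC(=O)N(c2ccccc2)C1=O)[C:9](C)=[O:7].[FeH2:1]<-1<-2(<-[C-]#[O+])<-[NH:6](CC[P:5]1(C(C)C)C(C)C)CC[P:3]2(C(C)C)C(C)C>>CC(C)([C@@H]1CC(=O)N(c2ccccc2)C1=O)[C@H:9](C)[O-:7].[FeH+:1]<-1<-2(<-[C-]#[O+])<-[P:3](C(C)C)(CC[NH:6]1CC[P:5]2(C(C)C)C(C)C)C(C)C`. What happens here is the shift of a hydride from a pincer complex of iron to a carbonyl group, as far as the ion pair. At the start the two drawn molecules make up one complex. OrbMol v2 (a neural network potential) supplied the geometries and energies.

Read the organic partner from its reactive end. C9 carries O7 and a methyl group, the next carbon bears methyl groups of its own, and that carbon joins the ring, whose nitrogen holds a phenyl group between the ring carbonyl groups. Now read the metal. The ligands of Fe1 at the start include carbon monoxide and an amine pincer with two diisopropylphosphino arms. The arms run from N6 through ethylene links to P3 and P5, each phosphorus bears isopropyl groups, and N6, P3 and P5 are all attached to Fe1. Fe1 also holds H1a and H1b, while H6 sits on N6. As the drawing has it, C9-H1b forms while Fe1-H1b breaks. In the drawn end, H1a, P3, P5, N6 and the carbon monoxide stay on Fe1, which now carries a positive charge, and O7 carries a negative charge.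

The drawing leaves some questions open. Which spin state does the complex take? Does H6 on N6 take any part as H1b crosses? Does H1b let go of Fe1 entirely at the end? The complex was taken as a singlet throughout. No bond lengths are given for the start and the end, as too few were checked.

Now follow the atoms that move. C9-H1b measures 1.60 Å in the transition state, and Fe1-H1b is 1.69 Å at the transition state. O7-C9 is 1.25 Å in the transition state. O7···H6 stands at 2.25 Å at the transition state, and at the saddle point N6-H6 measures 1.02 Å. Then look at the atoms that stay on the metal. Fe1-H1a is 1.54 Å at the transition state. Fe1-P3 is 2.19 Å at the saddle point, and at the transition state Fe1-P5 stands at 2.24 Å. The step ends at an ion pair, in which O7 is held by H6 on N6, and at the end H1b still bridges to Fe1, though no bond is drawn.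

Now we can return to your question. OrbMol v2 approximates ωB97M-V/def2-TZVPD; a small network taught at that level on similar steps corrected its electronic energies. The electronic energies include no zero-point energy, while a hydrogen moves in this step. Numbers mean gas-phase electronic energy, measured from the starting minimum. The step passes over a 13.9 kcal/mol barrier. A single arrangement and conformer of the partners was followed, and a lower one is not ruled out. The step ends 11.3 kcal/mol above its start, and the same top costs 2.6 kcal/mol for the reverse step. One barrier of the step, forward or back, is near the method's error.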